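`[H]/[N:8]=[C:4](\C(N)=O)[CH:6](N)[OH:2]`

A: Begin with the bonds. C6-N8 forms, C4-O2 forms, and C6-O2 breaks. The starting structure is `[H]/[N:8]=[C:4](\C(N)=O)[CH:6](N)[OH:2]`, and the product is `NC(=O)[C:4]1([OH:2])[NH:8][CH:6]1N`.

B: Read that off for me. Where does the hydroxyl group start, and where does it end?

A: It starts on C6, the carbon that also bears an amino group and a hydrogen. It ends on C4, the imine carbon that carries the amide group. N8 is the imine nitrogen, doubly bonded to C4 in the drawn reactant.

B: And C4-N8 drops to a single bond in the drawn product. C6 is already joined to C4, so the new bond from N8 closes a ring of three atoms in the product.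

A: Yes, made of C4, N8 and C6. At the saddle point the reacting atoms, O2, C4, C6 and N8, form a ring of four atoms.

B: Then the open questions. How high is the barrier for this step? And how much does that number move when the level of theory changes?

A: A convention before any number: unless something else is named, an energy here is an electronic energy at B3LYP-D3(BJ)/def2-SVP in the gas phase, and a barrier is counted from the minimum at the reactant end of the path. The geometries were optimised at B3LYP-D3(BJ)/def2-SVP, and the other levels are single points on them.

B: Go on, one functional after another.

A: The calculation finds that with the saddle point and the minima on both sides kept as optimised at B3LYP-D3(BJ)/def2-SVP, the barrier in electronic energy above the minimum at the reactant end of the path in the gas phase comes to 51.3 kcal/mol at M06-2X/def2-TZVP, 48.9 kcal/mol at ωB97M-V/def2-TZVP and 48.0 kcal/mol at B3LYP-D3(BJ)/def2-SVP.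

B: What about the reaction energies?

A: At the geometry's own level the calculation gives a reaction energy of 7.3 kcal/mol in electronic energy between the minima at the two ends of the path at B3LYP-D3(BJ)/def2-SVP in the gas phase. The next functional gives a reaction energy of 4.7 kcal/mol in electronic energy between the minima at the two ends of the path at M06-2X/def2-TZVP//B3LYP-D3(BJ)/def2-SVP in the gas phase. The remaining one gives a reaction energy of 6.7 kcal/mol in electronic energy between the minima at the two ends of the path at ωB97M-V/def2-TZVP//B3LYP-D3(BJ)/def2-SVP in the gas phase.

B: Now the shifts of the barrier against the geometry's own level, in the same order.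

A: By the calculation, going from B3LYP-D3(BJ)/def2-SVP to M06-2X/def2-TZVP//B3LYP-D3(BJ)/def2-SVP, in electronic energy in the gas phase, raises the barrier, counted from the minimum at the reactant end of the path, by 3.4 kcal/mol.

B: And the other functional?

A: There, going from B3LYP-D3(BJ)/def2-SVP to ωB97M-V/def2-TZVP//B3LYP-D3(BJ)/def2-SVP, in electronic energy in the gas phase, moves the barrier, counted from the minimum at the reactant end of the path, by 1.0 kcal/mol, which counts as about the same.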